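Bonds to make and break, by label, in `OCC[C@@H:2]1[O:7][CH2:3]1>>OCC[CH2:2][O+:7]=[CH-:3]`: C2-H3 forms, C3-H3 breaks, C2-C3 breaks.

What is called its class here: steps of two public data sets, computed anew, whose bonds form, break and change in order between the same elements and in the same pattern as this one's.

The reactant is an epoxide, with a ring of three atoms: C2, C3 and O7. C2 is the substituted ring carbon. It bears one hydrogen and a two-carbon chain ending in a hydroxyl group, and as drawn it is a stereocentre. C3 is the unsubstituted ring carbon, a methylene with H3 as one of its two hydrogens. O7 bears nothing beyond its two ring bonds. None of the bonds in the hydroxyl-bearing chain changes, so that chain comes through the step as a spectator.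

Note to self: this is a hydrogen shift and a ring opening in one step. H3 starts on C3 and ends on C2, the carbon at the other end of the ring bond that is lost. C3-O7 rises to a double bond. O7 stays bonded to C2 on both sides of the arrow. At the saddle point, three of the four named atoms form a ring, and a bond that changes lies outside it.

What is new in the product: the epoxide ring is gone, and C2 is now a methylene in an unbranched three-carbon chain with the hydroxyl group at its other end, so the stereocentre is gone too. O7 carries a formal positive charge, and C3 carries a formal negative charge and a single hydrogen. The molecule is neutral overall.

The geometries come from B3LYP-D3(BJ)/def2-SVP; the barriers, electronic energies in the gas phase, count from the minimum at the reactant end of the path. At B3LYP/def2-SVP this step's barrier is 80.8 kcal/mol, at B3LYP-D3(BJ)/def2-SVP 80.6 kcal/mol: a move by -0.2 kcal/mol. Of its class 223 steps are computed alike: for them that move has a median of -0.3 kcal/mol, and eight of ten lie between -0.6 kcal/mol and +0.2 kcal/mol: this step lies inside that span. A small median move, -0.3 kcal/mol: what counts on a next step of this class computed alike is the allowance, 0.5 kcal/mol around the barrier at B3LYP/def2-SVP with the median added: it held in eight of ten or more of these steps. On this step itself 80.8 kcal/mol with the median added gives 80.5 kcal/mol, 0.1 kcal/mol from the 80.6 kcal/mol at B3LYP-D3(BJ)/def2-SVP: within that allowance; taken as it is, the barrier at B3LYP/def2-SVP misses that at B3LYP-D3(BJ)/def2-SVP by 0.2 kcal/mol; this step is one of the 223 steps counted.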